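In `C[C@:5]12[C@@H](C(F)(F)F)[C@H](C=O)[C@H:7]([CH:9]=[N:4]1)[N:6]=[N:8]2>>C[C:5]1=[N:4][CH:9]=[CH:7][C@@H](C=O)[C@@H]1C(F)(F)F.[N:6]#[N:8]`, the bonds to be broken are C5-N8 and N6-C7, and the remaining changes lie between atoms already joined. As drawn, from left to right, this step is a retro-Diels-Alder loss of dinitrogen from the bicyclic adduct of an azine and an alkene. The reactant is a bicycle whose bridgeheads, C5 and C7, are linked by three bridges of two atoms each. One bridge holds N6 and N8, joined by a double bond, with N8 on C5 and N6 on C7. A second holds C9 and N4, also joined by a double bond, with N4 on C5 and C9 on C7. The third is a saturated pair of ring carbons: the one bonded to C5 carries the trifluoromethyl group, and the one bonded to C7 carries the formyl group. C5 also carries a methyl group, and C7 and C9 each carry one hydrogen. Any two of the bridges, with C5 and C7, make up a six-membered ring. N6 and N8 leave as dinitrogen, `[N:6]#[N:8]`, in which N8-N6 rises to a triple bond. The other product, `C[C:5]1=[N:4][CH:9]=[CH:7][C@@H](C=O)[C@@H]1C(F)(F)F`, is a six-membered ring with N4 as its one nitrogen. In this ring C5-N4 rises to a double bond, C9-N4 drops to a single bond, and C7-C9 rises to a double bond. The new double bonds lie along a chain of four atoms, C5, N4, C9 and C7, with a single bond in the middle. Both barriers are electronic energies in the gas phase, counted from the reactant at its lowest located minimum, on geometries from B3LYP-D3(BJ)/def2-SVP. 8.9 kcal/mol at M06-2X/def2-TZVP, 10.1 kcal/mol at ωB97M-V/def2-TZVP: this step's barrier moves by +1.2 kcal/mol between the two. Of its class 376 steps are computed alike: for them that move has a median of +1.3 kcal/mol, and eight of ten lie between +1.2 kcal/mol and +1.5 kcal/mol: this step lies at the lower edge of that span. Take the barrier at M06-2X/def2-TZVP of a next step computed alike and add the median of its class; the barrier at ωB97M-V/def2-TZVP should lie within 0.2 kcal/mol of that: eight of ten or more of the counted steps lay inside. This step's own barriers, 8.9 kcal/mol at M06-2X/def2-TZVP and 10.1 kcal/mol at ωB97M-V/def2-TZVP, differ by 1.2 kcal/mol; with the median added the sum reads 10.2 kcal/mol and misses by 0.1 kcal/mol: within the allowance. The 376 steps counted include this step.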